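Take the step as drawn, `C[N:3]([C:8](C(F)F)=[O:2])[Si:5](C)(C)C>>C/[N:3]=[C:8](\C(F)F)[O:2][Si:5](C)(C)C`, and read off what sits on or next to the reacting atoms. What does N3 carry? Three groups: a methyl group, the silicon Si5 and the carbonyl carbon C8. What does Si5 carry? Three methyl groups, and its remaining bond goes to N3. And C8? It is double-bonded to O2 and single-bonded to N3, and it bears a difluoromethyl group, a carbon with two fluorines and one hydrogen. That group stands next to C8, which places it two bonds from N3 and two bonds from O2. In the reactant, O2 has C8 as its one neighbour. You are looking at an amide whose nitrogen carries a methyl group and a trimethylsilyl group.

Now look across the arrow. You find one molecule again, built from the same atoms, and neither side has a formal charge. N3 now has two neighbours, its methyl group and C8. O2 has two neighbours as well, C8 and Si5. Si5 still carries its three methyl groups.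

As drawn, from left to right, this step is a 1,3-shift of a silyl group from nitrogen to oxygen.

So what has to change between the two ends? Take the silicon. Si5-N3 breaks. Si5-O2 forms. What happens along the chain N3, C8, O2? N3-C8 rises to a double bond. C8-O2 drops to a single bond. These last two bonds are neither made nor broken: each one changes its order, and both stay in place between the same atoms.

Which bonds stay as they are? The three bonds from Si5 to its methyl groups, the bond from N3 to its methyl group, and the bond from C8 to the difluoromethyl carbon. You can see that N3 and O2 are both neighbours of C8, and that Si5 starts on one of them and ends on the other. C8 has three neighbours on both sides of the arrow: N3, O2 and the difluoromethyl carbon.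

At B3LYP-D3(BJ)/def2-SVP in the gas phase: electronic energies, counted from the minimum at the reactant end of the path; a bond's progress is the share made of its change in Wiberg bond order between the path's two ends. 20.5 kcal/mol is the barrier, +4.4 kcal/mol the reaction energy. At the saddle point Si5-O2 measures 2.02 Å (bond order 0.39) and Si5-N3 measures 2.07 Å (bond order 0.43). The 46 steps of its class, computed alike, have a median of 51% for how far the two forming and breaking bonds have come at the saddle point, and eight of ten lie between 48% and 55%; here it is 49% on the mean: this step lies at the lower edge of that span. Halved at the median of their reaction energies, +9.2 kcal/mol, these steps show a median of 49% at the saddle points of the less uphill half and of 53% in the other half: in this class the bonds have come less far at the saddle points of the less uphill steps; this step is of the less uphill half. Three classes computed alike, in the order of their median reaction energies, each with that median and with the median of how far the bonds have come at its saddle points: a diimide reduction of an alkyne, 67 steps: -89.5 kcal/mol, 15%; a transfer of two hydrogens from formic acid to an imine, drawn as one step, 37 steps: -17.3 kcal/mol, 50%; this step's class, 46 steps: +9.2 kcal/mol, 51%.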